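`c1coc(/[CH:7]=[CH:4]/[CH:8]=[CH2:1])c1.FC[CH:2]=[O:5]>>FC[C@H:2]1[CH2:1][CH:8]=[CH:4][C@H:7](c2ccco2)[O:5]1`

`[CH2:1]=[CH:8][CH:4]=[CH2:7].FC[CH:2]=[O:5]>>FC[C@@H:2]1[CH2:1][CH:8]=[CH:4][CH2:7][O:5]1`

One class holds both reactions shown: taken from left to right as drawn, either one is a hetero-Diels-Alder reaction of a diene with a heterodienophile.

The two reactions differ at one position: the diene terminus C7 carries a 2-furyl group in the 2-furyl member and a hydrogen atom in the hydrogen member. In each member the left-hand side holds two separate molecules: the diene, with the carbon chain C1, C8, C4, C7, and an aldehyde in which C2 is double-bonded to O5 and bears a fluoromethyl group. The right-hand side of each member holds one molecule, a six-membered ring running through C2, C1, C8, C4, C7 and O5, with the fluoromethyl group on C2. Two bonds form in both members: C1-C2 and C7-O5. C1-C8 drops to a single bond, C4-C7 drops to a single bond, and C2-O5 drops to a single bond, while C8-C4 rises to a double bond. The varied group therefore stands directly on an atom whose bonds change, on both sides of the reaction: on the left-hand side that atom is a doubly bonded carbon of the diene, and on the right-hand side it is a ring carbon bonded to O5. In the 2-furyl member, the furyl ring is attached through the ring carbon next to its own oxygen.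

The reaction energies compared are electronic ones, for the gas phase; reaction energies are ranked with their signs, the more negative being the lower, and not ranked at 1.0 kcal/mol or less apart; at neither level is a structure relaxed again: reactants and products stand as optimised at B3LYP-D3(BJ)/def2-SVP; a reaction energy is, for both members, the difference between the separate, relaxed molecules of the two sides, left-hand side subtracted from right-hand side.

For the reaction energy at B3LYP-D3(BJ)/def2-SVP the calculation returns -23.2 kcal/mol for the 2-furyl member and -30.0 kcal/mol for the hydrogen member; the hydrogen member's reaction energy is the lower of the two, by 6.8 kcal/mol.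

At ωB97M-V/def2-TZVP the reaction energy of the 2-furyl member is -26.5 kcal/mol and that of the hydrogen member -29.8 kcal/mol; the two differ by 3.3 kcal/mol, with the hydrogen member the lower.

The difference, the hydrogen member's reaction energy less the 2-furyl member's, is what a formal exchange would cost or give: the hydrogen member's reaction forwards together with the 2-furyl member's backwards.

The step from B3LYP-D3(BJ)/def2-SVP to ωB97M-V/def2-TZVP changes the reaction energy of the 2-furyl member by -3.3 kcal/mol and that of the hydrogen member by +0.2 kcal/mol; the difference was -6.8 kcal/mol and becomes -3.3 kcal/mol: a change of 3.5 kcal/mol.

In this class, where 1,499 pairs of 1,358 reactions are counted, this change of level shifts a reaction energy by 1.3 kcal/mol and the difference within a pair by 0.5 kcal/mol, median sizes; in eight pairs out of ten the difference changes by at most 1.3 kcal/mol; of 1,075 pairs with a lower member at B3LYP-D3(BJ)/def2-SVP, that member is still the lower at ωB97M-V/def2-TZVP in 960, the other one in 2, and the call is too close in 113; the pairs counted for the class include this pair.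

For a pair of the class that was not counted, the difference at B3LYP-D3(BJ)/def2-SVP is kept as the estimate at ωB97M-V/def2-TZVP, with 1.3 kcal/mol either way covering eight cases out of ten; the lower member stays the lower in 960 of 1,075 pairs that can be ranked; one reaction energy alone shifts by 1.3 kcal/mol in the median, at least double the 0.5 kcal/mol of a difference; whether either level is right in itself, these counts do not say.

This pair's own difference changes by 3.5 kcal/mol between the two settings, outside the rule's 1.3 kcal/mol; the ranking is the same both times: the hydrogen member lies lower at B3LYP-D3(BJ)/def2-SVP and at ωB97M-V/def2-TZVP.

How often such an estimate holds was counted on some computed cases of the class; for further cases it may hold less often.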